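In `[CH3:7][OH:8].CC(=O)N(C)C(C)(C)[CH:3]=[O:9]>>[CH2:7]=[O:8].CC(=O)N(C)C(C)(C)[CH2:3][OH:9]` the bonds to be made are H7-C3 and H8-O9, and the bonds to be broken are H7-C7 and O8-H8. As drawn, from left to right, this step is an uncatalysed transfer of two hydrogens from an alcohol to a carbonyl group. The alcohol is methanol, `[CH3:7][OH:8]`: C7 carries H7 and two further hydrogens, and O8, joined to C7 by a single bond, carries H8. C7 and O8 are the whole heavy-atom skeleton of this molecule. The carbonyl partner is `CC(=O)N(C)C(C)(C)[CH:3]=[O:9]`, an aldehyde: C3 is the aldehyde carbon, doubly bonded to O9, and it carries one hydrogen that takes no part in the change. Its third neighbour is a carbon with two methyl groups and no hydrogen. That same carbon is joined to an amide nitrogen, and this nitrogen carries a methyl group and an acetyl group. The acetyl group holds a second carbon-oxygen double bond, drawn alike on both sides of the arrow, and none of its atoms has a label in the reaction. Four heavy atoms carry labels, C7, O8, C3 and O9, and two hydrogens, H8 and H7, are named after the atoms they start on; neither molecule contains a ring. C7-O8 rises to a double bond, and C3-O9 drops to a single bond. The products are formaldehyde, `[CH2:7]=[O:8]`, with two hydrogens on C7, and the primary alcohol `CC(=O)N(C)C(C)(C)[CH2:3][OH:9]`, in which C3 is now a methylene carbon bearing the former H7 and O9 bears the former H8. Geometries from B3LYP-D3(BJ)/def2-SVP; on them electronic energies in the gas phase, barriers from the separated molecules. Between B3LYP/def2-SVP and B3LYP-D3(BJ)/def2-SVP this step's barrier moves by -5.0 kcal/mol: from 27.9 kcal/mol to 22.9 kcal/mol. That move has a median of -4.9 kcal/mol in its class (123 steps computed alike) and runs from -6.3 kcal/mol to -3.9 kcal/mol in eight of ten: this step lies inside that span. For a next step of this class computed alike: add the class's median to the barrier at B3LYP/def2-SVP and allow for 1.4 kcal/mol: in eight of ten or more of these steps the sum lay that near the barrier at B3LYP-D3(BJ)/def2-SVP. For this step the sum is 23.0 kcal/mol and the barrier at B3LYP-D3(BJ)/def2-SVP 22.9 kcal/mol: 0.1 kcal/mol apart, within the allowance; with nothing added the two barriers lie 5.0 kcal/mol apart; this step is itself among the 123 steps counted. This step's barrier is better taken from ωB97M-V/def2-TZVP, which on the same geometries gives 31.7 kcal/mol.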